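The molecule `CCC(=O)[N-:5][N+:2](C)=[CH2:4]` has a methylene end, C4, bonded to N2, and N2 carries a methyl group and the formal positive charge. Next to N2 stands N5, which carries the formal negative charge and a propanoyl group, with the carbonyl carbon of that group bonded directly to N5. The alkyne `c1coc([C:7]#[CH:8])c1` has a furyl ring on C7, and its other carbon, C8, carries a single hydrogen. The ends of the two molecules can pair in two ways, and either way a five-membered ring closes. On the path named substituted carbon at nitrogen, `CCC(=O)[N-:5][N+:2](C)=[CH2:4].c1coc([C:7]#[CH:8])c1>>CCC(=O)[N:5]1[N:2](C)[CH2:4][CH:8]=[C:7]1c1ccco1`, C4-C8 and N5-C7 form. On the path named substituted carbon at carbon, `CCC(=O)[N-:5][N+:2](C)=[CH2:4].c1coc([C:7]#[CH:8])c1>>CCC(=O)[N:5]1[N:2](C)[CH2:4][C:7](c2ccco2)=[CH:8]1`, C4-C7 and N5-C8 form. On each path C4-N2 drops to a single bond, and the triple bond C7-C8 ends as a double bond.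

Which pairing should come with the lower barrier? The forecaster reasoned that the furyl ring would share the density of C7 and leave the larger frontier coefficients on C8. It reasoned that C4 would carry the larger coefficient on the other molecule because the charge at N5 would drain into the carbonyl group, a ranking that is right for the LUMO of an azomethine imine but wrong for its HOMO, which is larger on the end nitrogen, N5. On the forecaster's reasoning, the best orbital match should then join C4 to C8 and leave C7 to bond to N5. The forecaster argued that the furyl ring would sit poorly beside C4 near the methyl group on N2, and that it would conjugate with the acylated N5 on the other path. The forecaster expected that the substituted carbon at nitrogen path would have the lower barrier by a clear margin.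

Here the level is ωB97M-V/def2-TZVP//B3LYP-D3(BJ)/def2-SVP in the gas phase, energies are told in electronic energy and a barrier is measured from the separated molecules, save where something else is named. As to the barriers, the blind forecast that the substituted carbon at nitrogen path would have the lower barrier does not hold: the barrier in electronic energy above the separated molecules at ωB97M-V/def2-TZVP//B3LYP-D3(BJ)/def2-SVP in the gas phase on the substituted carbon at nitrogen path, 12.1 kcal/mol, is higher than that on the substituted carbon at carbon path, 7.9 kcal/mol. The blind forecast of 3.0 kcal/mol for the gap by which the substituted carbon at nitrogen path would lie below the other, both barriers taken in electronic energy above the separated molecules at ωB97M-V/def2-TZVP//B3LYP-D3(BJ)/def2-SVP in the gas phase, came out 7.2 kcal/mol too large.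

Each path can now be followed to its transition state. The pairing of C4 with C8 shows lengths of 2.15 Å for C4-C8 and 2.60 Å for N5-C7 at the transition state of the substituted carbon at nitrogen path. The bond orders are of Wiberg's kind, in the IAO basis, at B3LYP-D3(BJ)/def2-SVP. In terms of bond order, C4-C8 stands at 33% of its change in bond order at the transition state of the substituted carbon at nitrogen path, and N5-C7 stands at 14% of its change in bond order. C4-C8 is further along than N5-C7 at the transition state of the substituted carbon at nitrogen path. The pairing of C4 with C7 shows lengths of 2.27 Å for C4-C7 and 2.28 Å for N5-C8 at the transition state of the substituted carbon at carbon path. On the same measure, C4-C7 stands at 29% of its change in bond order, and N5-C8 stands at 22% of its change in bond order. For their place along the paths, the transition state is early in both paths.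

The substituted carbon at carbon path is favoured over the substituted carbon at nitrogen path, of the paths computed, and the barrier in electronic energy above the separated molecules at ωB97M-V/def2-TZVP//B3LYP-D3(BJ)/def2-SVP in the gas phase of the substituted carbon at nitrogen path lies 4.2 kcal/mol above that of the substituted carbon at carbon path.

The two products differ in the neighbours of the furyl-bearing C7, which is bonded to N5 in one ring and to C4 in the other. For the reaction as a whole, the reaction energy in electronic energy between the separate, relaxed molecules of the two sides at ωB97M-V/def2-TZVP//B3LYP-D3(BJ)/def2-SVP in the gas phase on the substituted carbon at nitrogen path, -63.4 kcal/mol, is higher than that on the substituted carbon at carbon path, -66.9 kcal/mol. The pair of barriers can be read once more from the method that supplied the geometries: the barrier in electronic energy above the separated molecules at B3LYP-D3(BJ)/def2-SVP in the gas phase on the substituted carbon at nitrogen path, 5.8 kcal/mol, is higher than that on the substituted carbon at carbon path, 4.1 kcal/mol.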